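Notes to self, starting with the groups on the reacting atoms as drawn: `COC(=O)[N-:8][N+:7](C)=[CH2:6].C[Se][CH:9]=[CH2:4]>>COC(=O)[N:8]1[N:7](C)[CH2:6][CH2:4][C@@H:9]1[Se]C`. The step drawn here, read from left to right, is a 1,3-dipolar cycloaddition of an azomethine imine to an alkene.

Left side, the azomethine imine: N8 holds the formal negative charge and bears a methoxycarbonyl group. Its neighbour N7 holds the formal positive charge, bears a methyl group and is double-bonded to C6, a methylene carbon. Left side, the alkene: C9 bears a methylseleno group and is double-bonded to C4, the methylene end.

Right side, one molecule, `COC(=O)[N:8]1[C@@H:9]([Se]C)[CH2:4][CH2:6][N:7]1C`. Two bonds are new there. C6-C4 forms between the two methylene carbons, and N8-C9 forms between the nitrogen with the ester group and the carbon with the selenium on it. Two double bonds are gone: C6-N7 drops to a single bond, and C4-C9 drops to a single bond. The formal charges on N7 and N8 are gone too, and both nitrogens are neutral as drawn on the right.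

The product's ring has five members, two nitrogens side by side and three carbons. Worth remembering when reading the drawing: C9 is a stereocentre on the right, drawn as one configuration, and the methylseleno group stays on it as a substituent of the ring.

In this class two molecules become one; everything here is at B3LYP-D3(BJ)/def2-SVP in the gas phase, the geometries and harmonic frequencies too; a reaction energy here is the product side's energy less the reactant side's, taken between the separate, relaxed molecules of the two sides; free energies are for ideal gases at 298.15 K, each species at 1 atm. For this step the calculation gives a reaction energy of -52.3 kcal/mol in electronic energy and of -34.2 kcal/mol in free energy: its correction is +18.1 kcal/mol. By itself the entropy term is +14.3 kcal/mol: of two molecules' translation and rotation only one molecule's is left in the product; the rest of the correction, +3.8 kcal/mol, is zero-point energy and thermal enthalpy. For the 22,021 computed steps of whatever class in which two molecules become one, the largest with 28 non-hydrogen atoms, around a median of +18.1 kcal/mol, four in five of the corrections lie from +16.1 kcal/mol to +19.7 kcal/mol; for a similar step of a class not counted here: add 18.1 kcal/mol to its electronic reaction energy; margin 2.0 kcal/mol. The margin is too narrow for some kinds of joining, though, whose correction is only about 15 kcal/mol. The 238 steps counted for this class have their median correction at +18.7 kcal/mol, and four in five of the corrections lie between +17.7 kcal/mol and +19.7 kcal/mol; this step's own correction lies inside that range. The finer rule puts the reaction energy in free energy of a further step of the class at its electronic reaction energy plus 18.7 kcal/mol, margin 1.0 kcal/mol, as far as that range reaches from the median; the two margins come from how far the corrections scatter; the error of the level itself is in neither. For this step the coarser estimate, -34.2 kcal/mol, meets the computed value to the tenth. With the class known, -52.3 kcal/mol plus 18.7 kcal/mol comes to -33.6 kcal/mol, which leaves 0.6 kcal/mol to the computed -34.2 kcal/mol, inside the class's margin of 1.0 kcal/mol; on this step the rule by the count of molecules is the closer of the two.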